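The fluoro member: `C=C/[CH:8]=[CH:6]\[CH:7]=[CH:1]/[CH2:5]F>>C=C[CH2:8]/[CH:6]=[CH:7]\[CH:1]=[CH:5]\F`

The 3-furyl member: `C=C/[CH:8]=[CH:6]\[CH:7]=[CH:1]/[CH2:5]c1ccoc1>>C=C[CH2:8]/[CH:6]=[CH:7]\[CH:1]=[CH:5]\c1ccoc1`

The two reactions drawn here belong to one class: read from left to right, each is a [1,5]-sigmatropic hydrogen shift.

Same in both: an open chain of seven carbons with three conjugated double bonds, and a hydrogen that moves along it. Reading from the unlabelled vinyl end, the chain runs on through C8, C6, C7, C1 and C5. In each reactant, C6-C8 and C1-C7 are double bonds, and C5, at the other end, is a saturated carbon carrying H5. As drawn, H5 moves from C5 to C8: the H5-C8 bond forms and the H5-C5 bond breaks. The double bonds shift along the chain in the same step: C5-C1 rises to a double bond, C7-C6 rises to a double bond, C1-C7 drops to a single bond and C6-C8 drops to a single bond.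

The one change between the members is the group on C5, a reacting atom, the carbon that gives up H5. In the fluoro member that group is a fluorine atom. In the 3-furyl member it is a five-membered ring of four carbons and one oxygen, attached through a ring carbon that is not bonded to the oxygen. Each product is again a seven-carbon chain with three double bonds, but now the C8 methylene separates the vinyl group from a conjugated diene, with the fluorine or the furyl ring on the diene's end carbon, C5.

Which barrier is the lower is said only for gaps over 1.0 kcal/mol; both members' barriers are counted from the reactant at its lowest located minimum; no structure is optimised anew in the solvent model: the geometries are the gas-phase ones; the barriers are given in electronic energy, all of them at B3LYP-D3(BJ)/def2-SVP.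

In the gas phase, the fluoro member has a barrier of 37.2 kcal/mol and the 3-furyl member one of 36.4 kcal/mol; the gap, 0.8 kcal/mol, is too close to call.

For the fluoro member the barrier in a conductor-like polarizable continuum model of acetonitrile is 38.4 kcal/mol, for the 3-furyl member it is 37.3 kcal/mol: the 3-furyl member has the lower barrier, by 1.1 kcal/mol.

The change from the gas phase to the conductor-like model of acetonitrile moves the fluoro member's barrier by +1.2 kcal/mol and the 3-furyl member's by +0.9 kcal/mol: the gap (the 3-furyl member's barrier less the fluoro member's) goes from -0.8 kcal/mol to -1.1 kcal/mol and so moves by 0.3 kcal/mol.

Taking the counted pairs of the class together, 243 pairs of 139 reactions, a single barrier moves by a median of 0.6 kcal/mol, the gap of a pair by a median of 0.1 kcal/mol, signs left aside; eight of ten gaps stay within 0.4 kcal/mol; of the 113 pairs whose gap is called in the gas phase, the order in the conductor-like model of acetonitrile is the same in 105, the reverse in none and too close to call in 8; this pair is one of those counted.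

With a further pair of the class in view, what the gap is in the gas phase serves as the estimate in the conductor-like model of acetonitrile, and eight of ten stay within 0.4 kcal/mol of that; the barriers themselves move at least twice as far: 0.6 kcal/mol in the median against 0.1 kcal/mol; none of these numbers says how accurate the continuum model is.

Worked on this pair: a move of 0.3 kcal/mol, within the allowance of 0.4 kcal/mol; the order of the two is too close to call in the gas phase and called in the conductor-like model of acetonitrile, with the 3-furyl member the lower.

How often such an estimate holds was counted on some computed cases of the class; for further cases it may hold less often.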